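What changes in this step, `C[C@@:1]1(C(F)F)[CH:3]=[CH:9][O:4]1>>C/[C:1](C(F)F)=[CH:3]/[CH:9]=[O:4]`, and what sits at its reacting atoms?

C1 carries a methyl group and a difluoromethyl group, C3 and C9 carry one hydrogen each, and O4 carries nothing beyond its two ring bonds.

The step drawn here, read from left to right, is a four-electron ring opening of a 2H-oxete.

The reactant is a four-membered cyclic ether with one double bond in its ring. The ring atoms are C1, C3, C9 and O4 in that order, and the double bond lies between C3 and C9. The product is an open-chain aldehyde in which C9 is the aldehyde carbon. O4-C1 breaks, and no new pair of atoms is joined. C1-C3 rises to a double bond, O4-C9 rises to a double bond, and C9-C3 drops to a single bond. C1 is a stereocentre as drawn in the reactant; in the product it is a double-bonded carbon, with the methyl group and C9 trans across C1-C3.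

The energies are electronic, in the gas phase; reaction energies are differences between the reactant and the product, each at its lowest located minimum; one set of geometries, optimised at B3LYP-D3(BJ)/def2-SVP, serves both levels.

From B3LYP-D3(BJ)/def2-SVP to ωB97M-V/def2-TZVP this step's reaction energy goes from -24.9 kcal/mol to -19.4 kcal/mol: the reaction energy shifts by +5.5 kcal/mol.

In this class, with 319 steps counted, shifts run from +2.6 kcal/mol to +5.8 kcal/mol in eight cases of ten, with a median of +4.3 kcal/mol; this step, one of those counted, lies inside that span.

As to a further step of the class, add 4.3 kcal/mol to its reaction energy at B3LYP-D3(BJ)/def2-SVP to estimate the one at ωB97M-V/def2-TZVP; 1.7 kcal/mol is the margin, that span's farthest reach from its median; the margin tells how well the one level can stand in for the other in this class, not how accurate either is.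

Worked on this step, -24.9 kcal/mol plus 4.3 kcal/mol makes -20.6 kcal/mol; the calculation at ωB97M-V/def2-TZVP has -19.4 kcal/mol, 1.2 kcal/mol away, inside the margin.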